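`c1ccc([N+:2](=[CH2:6])[O-:4])cc1.C[C:7]#[C:1]c1ccoc1`

Two bonds have to be made here, C6-C1 and O4-C7, in this reaction: `c1ccc([N+:2](=[CH2:6])[O-:4])cc1.C[C:7]#[C:1]c1ccoc1>>C[C:7]1=[C:1](c2ccoc2)[CH2:6][N:2](c2ccccc2)[O:4]1`. As drawn, from left to right, this step is a 1,3-dipolar cycloaddition of a nitrone to an alkyne.

Start with the left-hand partner, `[CH2:6]=[N+:2]([O-:4])c1ccccc1`. Its methylene carbon C6 is double-bonded to N2, which also carries the phenyl ring and a formal positive charge, and O4 is bonded to N2 and carries a formal negative charge. The other partner, `C[C:7]#[C:1]c1ccoc1`, is an alkyne whose two carbons are C7, bearing a methyl group, and C1, bearing the furan ring. The drawing pairs C6 with C1 and O4 with C7, so the methyl-bearing carbon ends up on oxygen and the furan-bearing carbon ends up on the methylene carbon. The drawing also asks for changes in bonds that stay in place: C6-N2 drops to a single bond, and C1-C7 is triple on the left and double on the right. The result, `C[C:7]1=[C:1](c2ccoc2)[CH2:6][N:2](c2ccccc2)[O:4]1`, has a new ring of five members holding one oxygen and one nitrogen, with no formal charges left. N2 keeps its phenyl ring, and C1 keeps the furan ring.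

For anyone planning to make this ring, the path is the thing to read, starting from the reactant end. Two conventions come with it. What follows is electronic energy at B3LYP-D3(BJ)/def2-SVP in the gas phase, with each barrier counted from the complex of the two partners, wherever nothing else is named. Bond orders are Wiberg bond orders in the IAO basis.

Take the pairs C6 with C1 and O4 with C7: the point at 1% of the stretch of the path in which the bonds change has an electronic energy at B3LYP-D3(BJ)/def2-SVP in the gas phase of 9.0 kcal/mol above the complex of the two partners, with 2.71 Å for C6-C1 (bond order 0.05), 2.55 Å for O4-C7 (0.05).

Where does the transition state lie? 39% of the stretch of the path in which the bonds change lies before the transition state.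

How far have the two forming bonds come at that point, counted in bond order? The two forming bonds have made 29% of their change in bond order at the transition state, on average: by that measure (under 40% early, over 60% late) it is early; where it lies on the way, in per cent of the stretch, is another measure.

How high is that transition state? The calculation gives a 16.2 kcal/mol barrier at B3LYP-D3(BJ)/def2-SVP in the gas phase, in electronic energy, above the complex of the two partners. Right beside it stands an 18.7 kcal/mol barrier at ωB97M-V/def2-TZVP//B3LYP-D3(BJ)/def2-SVP in the gas phase, in electronic energy, above the complex of the two partners. The path runs in one stage.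

Beyond the transition state, C6-C1 and O4-C7 are the bonds to read: the point at 98% of the stretch of the path in which the bonds change has an electronic energy at B3LYP-D3(BJ)/def2-SVP in the gas phase of 30.4 kcal/mol below the complex of the two partners, with 1.55 Å for C6-C1 (bond order 0.96), 1.43 Å for O4-C7 (0.98).

The point at 98% of that stretch is not the path's end: its energy stands 13.7 kcal/mol above the minimum at the product end of the path. The step as a whole has a reaction energy of -44.1 kcal/mol at B3LYP-D3(BJ)/def2-SVP in the gas phase, in electronic energy, between the minima at the two ends of the path.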